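Two bonds have to be made in `CC[C:7](C(=O)OC)=[N+:2]=[N-:9].CO[C:3]#[CH:5]>>CC[C@@:7]1(C(=O)OC)[N:2]=[N:9][C:3](OC)=[CH:5]1`: C7-C5 and N9-C3, and as drawn none has to be broken outright. The step drawn here, read from left to right, is a 1,3-dipolar cycloaddition of a diazo compound to an alkyne. C7 is the carbon of the diazo unit and carries an ethyl group and the ester group; N2 is the central nitrogen and N9 the terminal one. In the alkyne, C3 carries the methoxy group and C5 is the terminal carbon with its hydrogen. So C7 joins C5 at one end and N9 joins C3 at the other, and a five-membered ring closes with C7, N2, N9, C3 and C5 in it. C7-N2 drops to a single bond, and C5-C3 ends as a double bond of that ring.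

The saddle point of this step and the minima on both sides were optimised at B3LYP-D3(BJ)/def2-SVP in the gas phase; every other level named here is a single point on those geometries. At the saddle point the reacting atoms form a ring of five atoms, and the structure is s-trans: the non-reacting carbonyl group on C7 has its oxygen on the side of its bond to C7 away from the double bond C7-N2. What remains open is a matter of energy. How high does the saddle point stand above the separated molecules at the geometry's own level? What does each other level do to that figure, and in which direction? And how far does the energy of the product side differ from level to level?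

Unless the sentence names something else, read every energy as electronic energy at B3LYP-D3(BJ)/def2-SVP in the gas phase and every barrier as measured from the separated molecules.

The shifts come ahead of the barriers themselves. Within the same basis set, set against B3LYP-D3(BJ)/def2-SVP, B3LYP/def2-SVP//B3LYP-D3(BJ)/def2-SVP raises the barrier, counted from the separated molecules, by 7.0 kcal/mol; both barriers are in electronic energy in the gas phase. The next level keeps the name of the geometry's own functional and changes the basis set: set against B3LYP-D3(BJ)/def2-SVP, B3LYP-D3(BJ)/def2-TZVP//B3LYP-D3(BJ)/def2-SVP raises the barrier, counted from the separated molecules, by 3.3 kcal/mol; both barriers are in electronic energy in the gas phase. A different functional with a different basis set comes next: set against B3LYP-D3(BJ)/def2-SVP, M06-2X/6-311+G(d,p)//B3LYP-D3(BJ)/def2-SVP raises the barrier, counted from the separated molecules, by 4.3 kcal/mol; both barriers are in electronic energy in the gas phase. The level after it keeps that basis set and changes the functional: set against B3LYP-D3(BJ)/def2-SVP, ωB97X-D/6-311+G(d,p)//B3LYP-D3(BJ)/def2-SVP raises the barrier, counted from the separated molecules, by 5.2 kcal/mol; both barriers are in electronic energy in the gas phase. The remaining level keeps that functional and changes the basis set: set against B3LYP-D3(BJ)/def2-SVP, ωB97X-D/def2-TZVP//B3LYP-D3(BJ)/def2-SVP raises the barrier, counted from the separated molecules, by 6.9 kcal/mol; both barriers are in electronic energy in the gas phase.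

Beginning from the geometry's own level and taking the others in the same sequence, the barrier in electronic energy above the separated molecules in the gas phase, always with the saddle point and the minima on both sides as optimised at B3LYP-D3(BJ)/def2-SVP, comes to 13.9 kcal/mol at B3LYP-D3(BJ)/def2-SVP, 20.9 kcal/mol at B3LYP/def2-SVP, 17.2 kcal/mol at B3LYP-D3(BJ)/def2-TZVP, 18.2 kcal/mol at M06-2X/6-311+G(d,p), 19.1 kcal/mol at ωB97X-D/6-311+G(d,p) and 20.8 kcal/mol at ωB97X-D/def2-TZVP.

Now the product side, in the same sequence of levels. The opening pair of figures is a reaction energy that comes to -54.9 kcal/mol in electronic energy between the separate, relaxed molecules of the two sides at B3LYP-D3(BJ)/def2-SVP in the gas phase and a reaction energy that comes to -48.0 kcal/mol in electronic energy between the separate, relaxed molecules of the two sides at B3LYP/def2-SVP//B3LYP-D3(BJ)/def2-SVP in the gas phase. The next pair is a reaction energy that comes to -48.5 kcal/mol in electronic energy between the separate, relaxed molecules of the two sides at B3LYP-D3(BJ)/def2-TZVP//B3LYP-D3(BJ)/def2-SVP in the gas phase and a reaction energy that comes to -54.7 kcal/mol in electronic energy between the separate, relaxed molecules of the two sides at M06-2X/6-311+G(d,p)//B3LYP-D3(BJ)/def2-SVP in the gas phase. The series closes with a reaction energy that comes to -57.1 kcal/mol in electronic energy between the separate, relaxed molecules of the two sides at ωB97X-D/6-311+G(d,p)//B3LYP-D3(BJ)/def2-SVP in the gas phase and a reaction energy that comes to -55.1 kcal/mol in electronic energy between the separate, relaxed molecules of the two sides at ωB97X-D/def2-TZVP//B3LYP-D3(BJ)/def2-SVP in the gas phase.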